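`c1c[n:1][c:2]([N:4]=[N+:6]=[N-:8])cn1>>c1c[n:1]2[n:8][n:6][n:4][c:2]2cn1`

`COc1nc[c:2]([N:4]=[N+:6]=[N-:8])[n:1][cH:7]1>>COc1nc[c:2]2[n:1]([cH:7]1)[n:8][n:6][n:4]2`

The two reactions drawn here belong to one class: read from left to right, each is an azide-tetrazole ring closure.

A single group separates the two structures: the ring carbon that bears a hydrogen atom in the hydrogen member bears a methoxy group in the methoxy member. Each reactant is a six-membered pyrazine ring with two ring nitrogens and an azide group, a chain of three nitrogens, on one ring carbon. In both members C2 carries the azide through N4, with N6 in the middle of the chain and N8 at its end, and N1 is the ring nitrogen bonded to C2. In the drawing N6 bears a positive formal charge and N8 a negative one. The bond that forms joins N8 to N1, and no bond breaks as drawn. C2-N4, a single bond in the azide, gains double-bond character in the new ring. The methoxy group stands on the ring carbon bonded to C7, and C7 is the ring carbon bonded to N1. That substituted carbon lies across the ring from C2, so the group sits on neither a reacting atom nor a neighbour of one. Each product is a neutral bicycle: a five-membered tetrazole ring, of four nitrogens and one carbon, fused to the six-membered ring.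

The barriers are told in electronic energy, in the gas phase; a barrier means, for both members, the height above the reactant at its lowest located minimum; a gap is called only where it is larger than 1.0 kcal/mol; each structure is the one optimised at B3LYP-D3(BJ)/def2-SVP, whatever the level of its energy.

The barriers at M06-2X/def2-TZVP are 24.3 kcal/mol for the hydrogen member and 26.2 kcal/mol for the methoxy member; the gap is 1.9 kcal/mol, and the lower barrier is the hydrogen member's.

The hydrogen member comes to a barrier of 20.9 kcal/mol at ωB97M-V/def2-TZVP, the methoxy member to one of 22.7 kcal/mol, a gap of 1.8 kcal/mol with the hydrogen member as the lower.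

Set against M06-2X/def2-TZVP, ωB97M-V/def2-TZVP moves the hydrogen member's barrier by -3.4 kcal/mol and the methoxy member's by -3.5 kcal/mol; taken as the methoxy member's barrier less the hydrogen member's, the gap is +1.9 kcal/mol at M06-2X/def2-TZVP and +1.8 kcal/mol at ωB97M-V/def2-TZVP, a move of 0.1 kcal/mol.

Taking the counted pairs of the class together, 424 pairs of 368 reactions, a single barrier moves by a median of 3.5 kcal/mol, the gap of a pair by a median of 0.1 kcal/mol, signs left aside; eight of ten gaps keep within 0.1 kcal/mol; 58 of the pairs have a gap that is called at M06-2X/def2-TZVP: at ωB97M-V/def2-TZVP the order is kept in 51 of these, turned round in none and too close to call in 7; the count holds this pair too.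

When a further pair of the class is taken up, the gap at M06-2X/def2-TZVP stands for the gap at ωB97M-V/def2-TZVP, give or take 0.1 kcal/mol in eight cases of ten; a barrier by itself moves by 3.5 kcal/mol in the median, at least twice as far as a gap (0.1 kcal/mol); how true either level is lies outside these numbers.

This pair's own move of the gap, 0.1 kcal/mol, lies within the 0.1 kcal/mol of eight in ten; and the order stands: the lower barrier is the hydrogen member's at M06-2X/def2-TZVP and at ωB97M-V/def2-TZVP.

How often such an estimate holds was counted on some computed cases of the class; for further cases it may hold less often.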